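First thought on `C1[C@H](NC([C@@H]2C[N:6](C[C@@H]3CCCC[C@@H](C(N32)=O)NC(=O)c2ccccc2)CCC[CH2:2][Br:4])=O)[C@@H](O)OC1=O>>C1[C@@H]2N([C@H](C(N[C@@H]3[C@H](OC(C3)=O)O)=O)C[N+:6]3(C2)[CH2:2]CCC3)C(=O)[C@H](CCC1)NC(=O)c1ccccc1.[Br-:4]`: the forecaster reasoned that the nucleophile would sit close to the carbon from the beginning. The change drawn is a displacement of bromide by an amine of the same chain, which closes a ring.

I take its reasoning one step at a time. The forecaster expected the short tether to bend the nitrogen, carbon and bromine somewhat from a straight line. It judged that cost to be modest. The main cost should be something else. The forecaster reasoned that turning a neutral amine into an ammonium and bromide pair would be expensive in the gas phase.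

Next, the relief. The forecaster thought N6 would be a fairly electron-rich tertiary amine. The ring closure was thought to be favourable. Amide hydrogens and the hydroxyl group could cradle the departing bromide. The polarisable surroundings should stabilise the developing charges. Some of that contact might exist in the reactant, so the gain should be incomplete. The nearby carbonyl should slightly weaken the nucleophile. The forecaster concluded that the barrier would come down on balance.

Now the geometry. The forecaster expected a late, strongly polarised transition state. It reasoned that C2-Br4 should be stretched well beyond its normal length. The forecaster expected N6-C2 to be clearly advanced but longer than a finished ammonium bond.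

I stop there and turn to the calculation. The structures and energies stem from OrbMol v2, a neural network potential. Gas-phase electronic energy is meant, counted from the reactant-side minimum.

Now the climb. The calculation finds a 24.6 kcal/mol barrier. The blind forecast of 23.0 kcal/mol for the barrier proved 1.6 kcal/mol too low. For the step as drawn, I note a reaction energy of -1.5 kcal/mol, between the path's two minima, where the products lie together as an ion pair. The barrier comes from a single initial conformer.

Now the bonds. The bond orders are of Wiberg's kind, from GFN2-xTB. I write down N6-C2 with a bond order of 0.34 at the saddle, beside C2-Br4 with a bond order of 0.54.

I commit to the breaking bond next. I read C2-Br4 measuring 1.95 Å at the path's reactant end, against C2-Br4 measuring 2.52 Å in the transition state. The forecast of 2.55 Å for C2-Br4 turned out 0.03 Å too long.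

One bond remains, the forming one. I read N6-C2 measuring 2.00 Å at the saddle point, against N6-C2 measuring 1.51 Å at the path's product end. The blind forecast of 2.05 Å for N6-C2 in the transition state came out 0.05 Å too long. The potential imitates ωB97M-V/def2-TZVPD.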